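`[CH:6]#[N+:1][NH-:3].COC[C:7]#[N:2]`

Five atoms make up the ring in which the bonds change: C6, N1 and N3 from one molecule, C7 and N2 from the other. The reaction as drawn is `[CH:6]#[N+:1][NH-:3].COC[C:7]#[N:2]>>COC[c:7]1[nH:3][n:1][cH:6][n:2]1`. The step drawn here, read from left to right, is a 1,3-dipolar cycloaddition of a nitrile imine to a nitrile.

In `[CH:6]#[N+:1][NH-:3]`, N1 is bonded to both C6 and N3. C6 carries one hydrogen and a triple bond to N1. N1 bears the positive formal charge and N3, with its hydrogen, the negative one. In `COC[C:7]#[N:2]`, C7 carries a triple bond to N2 and is joined to the methoxymethyl group. Two bonds form: C6-N2 and N3-C7. Going round the five-membered ring of `COC[c:7]1[n:2][cH:6][n:1][nH:3]1` from C7, one meets N3, N1, C6 and N2, and then C7 again. C7 still holds the methoxymethyl group, N3 and C6 still hold their hydrogens, and the drawing shows a neutral ring. C6-N1 and N2-C7 are triple bonds on the left of the arrow and ring bonds on the right.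

The path comes next. What follows is electronic energy at B3LYP-D3(BJ)/def2-SVP in the gas phase wherever nothing else is named, with each barrier counted from the complex of the two partners. By bond order is meant the Wiberg bond order in the IAO basis. The atom pairs to watch are C6 with N2 and N3 with C7. How far apart do these pairs stand near the start of the stretch, and what is the energy there? 3% into the stretch of the path in which the bonds change, the electronic energy at B3LYP-D3(BJ)/def2-SVP in the gas phase stands at 7.4 kcal/mol above the complex of the two partners; C6-N2 is 2.41 Å long (bond order 0.09), N3-C7 is 2.54 Å long (0.07).

Where does the transition state lie? The transition state lies at 28% of the stretch of the path in which the bonds change.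

How high is the barrier at that point? The calculation finds an 11.4 kcal/mol barrier in electronic energy above the complex of the two partners at B3LYP-D3(BJ)/def2-SVP in the gas phase. Beside it stands a 12.9 kcal/mol barrier in electronic energy above the complex of the two partners at ωB97M-V/def2-TZVP//B3LYP-D3(BJ)/def2-SVP in the gas phase.

How far have the bond changes come at the transition state? Judged by how far the bond changes have come at the transition state, 19% on average (under 40% early, over 60% late), the transition state is early; the per cent of the stretch says where it lies on the way, which is another measure.

Along the path the bonds change in one stage. The atoms C6, N2, N3 and C7 remain the ones to read. What lengths and bond orders do C6-N2 and N3-C7 show near the close of the stretch? 96% into the stretch of the path in which the bonds change, the electronic energy at B3LYP-D3(BJ)/def2-SVP in the gas phase stands at 60.2 kcal/mol below the complex of the two partners; C6-N2 is 1.40 Å long (bond order 1.24), N3-C7 is 1.48 Å long (1.15). At 96% of that stretch the path is not yet at its end: the energy there lies 17.3 kcal/mol above the minimum at the product end of the path. The step has a reaction energy of -77.5 kcal/mol in electronic energy between the minima at the two ends of the path at B3LYP-D3(BJ)/def2-SVP in the gas phase.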